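On the drawing `Oc1ccc([C:4]([CH2:8][CH2:2][CH:3]=[CH2:7])=[CH2:6])cc1>>Oc1ccc([C:4](=[CH2:8])[CH2:6][CH2:7][CH:3]=[CH2:2])cc1`, six carbons take part, and one of them carries a group beyond hydrogen and the chain itself: C4 holds a para-hydroxyphenyl ring. The step drawn here, read from left to right, is a Cope rearrangement.

Walk along the chain of the reactant. C6 is a terminal methylene, double-bonded to C4. C4 has no hydrogen; its three neighbours are C6, C8 and a carbon of the phenol ring. C8 and C2 are two methylene groups joined to each other, and they make up the saturated link in the middle of the chain. C3 carries one hydrogen and is double-bonded to C7, the second terminal methylene. The chain therefore reads C6, C4, C8, C2, C3, C7: two alkene units held apart by the C2-C8 bond.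

The hydroxyl group stands on the ring carbon opposite the one attached to C4, and the ring carries no other substituent. No reacting atom bears the hydroxyl group directly. The para-hydroxyphenyl ring is attached to the inner carbon of one alkene unit, right next to C6 and C8. The other alkene unit, C3 and C7, has no substituent apart from the chain.

In this step C7-C6 forms, joining the two terminal methylene carbons, and C2-C8 breaks, cutting the chain at its middle. C3-C2 rises to a double bond, and C8-C4 rises to a double bond. C7-C3 drops to a single bond, and C4-C6 drops to a single bond.

In the product C4 still holds the ring, now double-bonded to C8, which has become a terminal methylene. C6 and C7 make up the new saturated link, and C3 is double-bonded to C2, the other terminal methylene. Take the labels away and both sides are `C=CCCC(=C)c1ccc(O)cc1`: the same molecule, with C6 and C8 having traded places, and C2 and C7 likewise. At the saddle point the six reacting atoms form a ring in a boat shape.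

A bond's progress is the share made of its change in Wiberg bond order from end to end of the path; the energies, electronic, in the gas phase, at B3LYP-D3(BJ)/def2-SVP, count from the minimum at the reactant end of the path. The barrier comes to 37.9 kcal/mol, the reaction energy to 0.0 kcal/mol. The saddle point has C7-C6 at 2.16 Å (bond order 0.44) and C2-C8 at 2.17 Å (bond order 0.43). The 509 steps of its class, computed alike, have a median of 49% for how far the two forming and breaking bonds have come at the saddle point, and eight of ten lie between 47% and 53%; here it is 50% on the mean: this step lies inside that span. Up to a reaction energy of -2.0 kcal/mol, their median, these steps make up the half with the lower reaction energies, with saddle points at a median of 48%; the other half at 50%: in this class the bonds have come less far at the saddle points of the steps with the lower reaction energies; this step is of the half with the higher reaction energies. Three classes, computed alike and ordered by their median reaction energies, each with that median and, behind it, the median of how far the bonds have come at its saddle points: a diimide reduction of an alkene, 222 steps: -71.4 kcal/mol, 21%; a 1,3-dipolar cycloaddition of a nitrone to an alkene, 415 steps: -20.9 kcal/mol, 39%; this step's class, 509 steps: -2.0 kcal/mol, 49%. In this step's class the bonds have come within 4 points of the class's median in eight of ten or more of the steps: so much to allow for on a next step of the class; less far the lower that next step's reaction energy.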